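Two groups stand at the ends of the reacting chain in `CO/[C:9](=[N:2]\C)[N-:8][N+:1]#[C:7]c1ccc(C)cc1>>CO[c:9]1[n:2](C)[c:7](-c2ccc(C)cc2)[n:1][n:8]1`: a para-methylphenyl group on C7 and a methyl group on N2. The step drawn here, read from left to right, is a ring closure of an N-imidoyl nitrile imine to a 4H-1,2,4-triazole. The reactant is an open-chain molecule, neutral overall, with a formal negative charge on N8 and a formal positive charge on N1. Its nitrile imine unit spans C7, N1 and N8, with a triple bond at C7-N1. The imidoyl unit is attached at N8 through C9, which bears a methoxy group and is joined to N2 by the double bond C9-N2. These units make up a chain of five atoms running from N2 to C7. The product is a ring compound with no formal charge on any atom. Its ring has five members, three nitrogen atoms and two carbon atoms. The new bond is C7-N2, which joins the two ends of the chain, and C7 and N2 each have three neighbours in the product where the reactant gives them two. No connection between atoms is gone, no atom leaves, and reactant and product are isomers. In a drawing of the product with localised bonds, C9-N2 drops to a single bond and N8-C9 rises to a double bond. The triple bond C7-N1 appears in that drawing as a double bond. The two formal charges of the reactant have no counterpart in this drawing. The geometries, the harmonic frequencies and the energies all come from one level, B3LYP-D3(BJ)/def2-SVP in the gas phase; in this class one molecule becomes another; for both reaction energies the reactant side's energy is taken off the product side's: a difference between the reactant and the product, each at its lowest located minimum. A correction of +2.5 kcal/mol leads from this step's reaction energy of -50.3 kcal/mol in electronic energy to -47.8 kcal/mol with zero-point energy. The correction is a change in zero-point energy, the energy that every vibration keeps even at absolute zero: as many molecules leave as entered, and what changes is how stiff the vibrations are. For the 17,607 computed steps of whatever class in which one molecule becomes another, the largest with 26 non-hydrogen atoms, the correction has a median of 0.0 kcal/mol, and four in five lie between -0.9 kcal/mol and +1.9 kcal/mol; for a step whose class is not counted, that gives the rule by the count of molecules: the electronic reaction energy as it stands, margin 1.9 kcal/mol. The 65 steps counted for this class have their median correction at +2.4 kcal/mol, and four in five of the corrections lie between +2.1 kcal/mol and +2.7 kcal/mol; this step's own correction lies inside that range. Knowing the class sharpens the estimate: add 2.4 kcal/mol to the electronic reaction energy of a further step to reach the one with zero-point energy, margin 0.3 kcal/mol (how far that range reaches from its median: at least four in five of the counted steps stay within that margin); neither margin says how accurate a reaction energy is at this level: each measures the spread of the correction. Here the rule by the count of molecules leaves -50.3 kcal/mol as it stands, and the calculation gives -47.8 kcal/mol: a gap of 2.5 kcal/mol, outside that rule's margin of 1.9 kcal/mol. Worked with the class's median, -50.3 kcal/mol plus 2.4 kcal/mol comes to -47.9 kcal/mol, which lies 0.1 kcal/mol from the computed -47.8 kcal/mol, inside the class's margin of 0.3 kcal/mol; here the class's rule comes nearer. With the geometries unchanged, a better level, ωB97M-V/def2-TZVP, gives this step an electronic reaction energy of -57.9 kcal/mol.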